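The drawing comes before anything else: `O=C(Nc1cnc2ccccc2c1)c1cccc(Cl)[c:6]1[O-:5].[CH3:8][Cl:2]>>O=C(Nc1cnc2ccccc2c1)c1cccc(Cl)[c:6]1[O:5][CH3:8].[Cl-:2]`. The forecaster pictured O5 attacking C8 from the side opposite Cl2.

I read the structures for myself. The substrate is an anion, with its formal negative charge on O5. O5 sits on C6 of a benzene ring. One ring neighbour of C6 bears a chlorine, and the other bears an amide group. The amide nitrogen carries a fused two-ring system with one ring nitrogen. The chloromethane has three hydrogens on C8, and Cl2 is its only other substituent. Two bonds change as drawn. O5-C8 forms and C8-Cl2 breaks.

The forecaster reasoned that this oxygen should be a much weaker nucleophile than a simple alkoxide. It thought the charge would spread into the ring. It argued that the chlorine and the amide group would both withdraw electron density. It assumed a close contact between the N-H bond of the amide and O5 that should lower the energy of the reactant. That contact would have to weaken partly at the transition state. The forecaster concluded that this anion should need a higher barrier than a plain phenoxide. It reasoned that a weak nucleophile should need considerable departure of the leaving group. It expected a fairly central transition state, leaning late. The forecaster concluded that C8-Cl2 should be clearly stretched and that O5-C8 should be longer than in the product.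

Now I turn to the calculation. The drawing shows an SN2 attack on an alkyl halide by an aryloxide. The source of geometries and energies is the neural network potential OrbMol v2. Throughout, numbers mean electronic energy, gas phase, with barriers from the complex of the two partners, unless said otherwise.

How high is the climb? I land on a barrier that comes to 25.2 kcal/mol. The blind forecast of 25.0 kcal/mol for the barrier came out 0.2 kcal/mol too low. Only one starting conformer was followed.

Before I go on, I need one definition. Bond orders (Wiberg) and charges are from GFN2-xTB. I read off an O5-C8 bond order of 0.49 at the transition state, beside a C8-Cl2 bond order of 0.37 and a C6-O5 bond order of 1.22. C6 and O5 are joined by a single bond as drawn on both sides of the step.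

Now the distances, one bond at a time. I take the forming bond now. The product shows an O5-C8 distance of 1.47 Å at the product end of the path. Against it I set an O5-C8 distance of 1.86 Å at the transition state. The forecast of 1.95 Å for O5-C8 came out 0.09 Å too long.

Then the breaking bond. The chloromethane shows a C8-Cl2 distance of 1.80 Å at the reactant end of the path. Against it I set a C8-Cl2 distance of 2.41 Å at the transition state. The forecast of 2.17 Å for C8-Cl2 came out 0.24 Å too short. The potential was trained to reproduce ωB97M-V/def2-TZVPD.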